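Question: for the hydrogen shift `N#Cc1cccc([C:1](=[CH2:4])/[CH:5]=[CH:3]\[CH3:2])c1>>N#Cc1cccc(/[C:1]([CH3:4])=[CH:5]/[CH:3]=[CH2:2])c1`, what does "the barrier" stand for, and how does its value depend on the level of theory applied to one and the same saddle point?

Answer. The bonds come at the start. H2-C2 breaks and H2-C4 forms, so the hydrogen H2 leaves the methyl carbon C2 and arrives at the methylene carbon C4. The carbon chain between these ends, C2, C3, C5, C1 and C4, has to rearrange in the same step. C2-C3 rises to a double bond, and C5-C1 rises to a double bond. C3-C5 drops to a single bond, and C1-C4 drops to a single bond. The reactant `[CH2:4]=[C:1](/[CH:5]=[CH:3]\[CH3:2])c1cccc(C#N)c1` thereby becomes the product `[CH2:2]=[CH:3]/[CH:5]=[C:1](\[CH3:4])c1cccc(C#N)c1`. C1 carries the benzene ring with the cyano group on both sides of the arrow, and that ring takes no part in the list of changing bonds.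

Two questions are open. How high does the saddle point lie above the reactant? Which value does each level of theory return for identical geometries?

A convention has to be fixed ahead of any value: barriers are counted from the reactant at its lowest located minimum; unless something else is named they are given in electronic energy, in the gas phase, at ωB97M-V/def2-TZVP//B3LYP-D3(BJ)/def2-SVP. Under this convention the calculation finds a barrier of 36.8 kcal/mol in electronic energy above the reactant at its lowest located minimum at ωB97M-V/def2-TZVP//B3LYP-D3(BJ)/def2-SVP in the gas phase.

The other levels are then set against the one used for the geometry. Keeping the functional while changing the basis set comes next: set against B3LYP-D3(BJ)/def2-SVP, B3LYP-D3(BJ)/def2-TZVP//B3LYP-D3(BJ)/def2-SVP raises the barrier, counted from the reactant at its lowest located minimum, by 1.4 kcal/mol, both in electronic energy in the gas phase. For the next functional, set against B3LYP-D3(BJ)/def2-SVP, M06-2X/6-31G(d)//B3LYP-D3(BJ)/def2-SVP raises the barrier, counted from the reactant at its lowest located minimum, by 3.3 kcal/mol, both in electronic energy in the gas phase. For the remaining one, set against B3LYP-D3(BJ)/def2-SVP, PBE0-D3(BJ)/def2-TZVP//B3LYP-D3(BJ)/def2-SVP lowers the barrier, counted from the reactant at its lowest located minimum, by 1.1 kcal/mol, both in electronic energy in the gas phase. Side by side, on the geometries optimised at B3LYP-D3(BJ)/def2-SVP, the saddle point's and those of the minima on both sides, the barrier in electronic energy above the reactant at its lowest located minimum in the gas phase comes to 32.7 kcal/mol at B3LYP-D3(BJ)/def2-SVP, 34.1 kcal/mol at B3LYP-D3(BJ)/def2-TZVP, 36.0 kcal/mol at M06-2X/6-31G(d), 31.6 kcal/mol at PBE0-D3(BJ)/def2-TZVP and 36.8 kcal/mol at ωB97M-V/def2-TZVP.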